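On the ketene `O=[C:9]=[CH2:3]`, C3 is a methylene end carrying two hydrogens, and C9 carries the oxygen of the carbonyl group and no further substituent. On the alkyne `C[Si](C)(C)[C:7]#[CH:4]`, C7 bears the trimethylsilyl group through a carbon-silicon bond, and C4 bears one hydrogen. These are all the groups at the four carbons in question: two hydrogens and an oxygen on the ketene, one silyl group and one hydrogen on the alkyne. The three methyl groups stand on silicon, next to C7. As drawn, the whole change is `O=[C:9]=[CH2:3].C[Si](C)(C)[C:7]#[CH:4]>>C[Si](C)(C)[C:7]1=[CH:4][CH2:3][C:9]1=O`. As drawn, from left to right, this step is a [2+2] cycloaddition of a ketene with an alkyne to a cyclobutenone.

Two bonds form in this step, C3-C4 and C9-C7. Each joins a carbon of the ketene to a carbon of the alkyne: the methylene end C3 goes to C4, which bears the hydrogen, and the carbonyl carbon C9 goes to C7, which bears the silyl group. No bond is drawn as breaking outright. C3-C9, a double bond in the ketene, drops to a single bond, and C7-C4, a triple bond in the alkyne, drops to a double bond. The carbon-oxygen double bond at C9 is drawn alike on both sides.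

The product `C[Si](C)(C)[C:7]1=[CH:4][CH2:3][C:9]1=O` has a four-membered ring made up of C7, C4, C3 and C9. In that ring C9 is a ketone carbon standing between C3 and C7. C3 keeps its two hydrogens and is now a ring methylene between C9 and C4. C4 keeps its hydrogen and is one end of the ring double bond. C7 is the other end of that double bond, holds the trimethylsilyl group, and stands directly beside the ketone carbon.

The drawing gives the two ends of the path and stops there. A path was followed from the saddle point down to both ends. How far have C3-C4 and C9-C7 come at that saddle point, and where does this place the step among its like?

How far a bond has come means the share that it has made of its change in Wiberg bond order between the path's two ends; energies are electronic, at B3LYP-D3(BJ)/def2-SVP, in the gas phase, counted from the complex of the two partners. The barrier comes to 28.8 kcal/mol, the reaction energy to -30.4 kcal/mol. The saddle point in numbers: C3-C4 2.41 Å (bond order 0.33) and C9-C7 1.70 Å (bond order 0.63). The 39 steps of its class, computed alike, have a median of 42% for how far the two forming bonds have come at the saddle point, and eight of ten lie between 29% and 46%; here it is 47% on the mean: this step lies at the upper edge of that span, within a point of its end. Halved at the median of their reaction energies, -40.0 kcal/mol, these steps show a median of 36% at the saddle points of the more downhill half and of 45% in the other half: in this class the bonds have come less far at the saddle points of the more downhill steps; this step is of the less downhill half. Beside two other classes computed alike, from the most downhill on, each with its median reaction energy and the median of how far the bonds have come at its saddle points: this step's own class, 39 steps: -40.0 kcal/mol, 42%; 97 steps of the kind a [3,3]-sigmatropic rearrangement of an allylic imidate to an amide (the Overman type): -19.2 kcal/mol, 45%; 53 steps of the kind a 1,3-dipolar cycloaddition of a diazo compound to a nitrile: -10.0 kcal/mol, 33%. Of every 100 steps of this step's class 0 have the bond in C3-C4's place further along at the saddle point, 97 the one in C9-C7's place, and in 3 the two are level or no call can be made; in this step C9-C7 is the further along. A next step of this step's class has 13 points to allow for around the class's median: eight of ten or more of its steps keep within that; less far the more downhill that next step is.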